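`COC(OC)[C:4]1=[CH:9][CH:8]=[CH:1][CH2:2][S:6](=O)(=O)[CH2:3]1`

The bonds to settle are C2-S6 and C3-S6, and you find them in this reaction as drawn: `COC(OC)[C:4]1=[CH:9][CH:8]=[CH:1][CH2:2][S:6](=O)(=O)[CH2:3]1>>COC(OC)[C:4](/[CH:9]=[CH:8]\[CH:1]=[CH2:2])=[CH2:3].O=[S:6]=O`. As drawn, from left to right, this step is a cheletropic loss of sulfur dioxide from a 2,7-dihydrothiepine 1,1-dioxide to a hexa-1,3,5-triene whose middle double bond is cis along the chain. What has to be made and what has to be broken? Both of those bonds break, and you will find no new bond forming between atoms that were apart. What is the reactant? `COC(OC)[C:4]1=[CH:9][CH:8]=[CH:1][CH2:2][S:6](=O)(=O)[CH2:3]1` is a seven-membered ring closed through S6, and S6 bears two oxygens by double bonds. Which atoms flank the sulfur? C2 and C3, both methylene carbons. What stands at the other ring atoms? C1, C8 and C9 each bear one hydrogen, and C4 bears a dimethoxymethyl group, a carbon with one hydrogen and two methoxy groups. Now the bonds between the carbons. C2-C1 rises to a double bond, C8-C9 rises to a double bond and C4-C3 rises to a double bond. C1-C8 drops to a single bond and C9-C4 drops to a single bond. You end with two molecules: the open chain `[CH2:2]=[CH:1]/[CH:8]=[CH:9]\[C:4](=[CH2:3])C(OC)OC`, whose ends are C2 and C3, and `O=[S:6]=O`, which holds S6 with both its oxygens. Every barrier is taken from the reactant at its lowest located minimum; nothing was optimised in a solvent model: the gas-phase geometries are kept, and the energy in such a model is computed on them as they are; every barrier here is an electronic energy at B3LYP-D3(BJ)/def2-SVP. This step has a barrier of 19.8 kcal/mol in the gas phase and one of 20.5 kcal/mol in a conductor-like polarizable continuum model of toluene, and the shift is +0.7 kcal/mol. Across the 137 steps counted in this class, the shift of the barrier has +0.6 kcal/mol as its median and +0.1 kcal/mol to +0.8 kcal/mol as the span of eight in ten; this step is one of the counted; it lies within that span. If a further step of this class is in question, to get the barrier in the conductor-like model of toluene, add 0.6 kcal/mol to the one in the gas phase; the margin on that is 0.5 kcal/mol, the farthest that the span runs from its median; no error of a continuum model is in that margin, only the spread of the shift; with 0.5 kcal/mol of margin on 0.6 kcal/mol, eight cases of ten share the sign of the shift, while its size runs from +0.1 kcal/mol to +0.8 kcal/mol. On the present step 19.8 kcal/mol plus 0.6 kcal/mol comes out at 20.4 kcal/mol; the calculation in the conductor-like model of toluene gives 20.5 kcal/mol, and that leaves 0.1 kcal/mol, inside the margin; without the 0.6 kcal/mol of the rule the gap is 0.7 kcal/mol. With the geometries unchanged, a better level, ωB97M-V/def2-TZVP, gives this step a gas-phase barrier of 36.2 kcal/mol.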